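Put yourself where the forecaster stood. It could see the structures, the bonds that change, the level, the medium and the question; it could see no number from the calculation. So you start with the same drawing: `C(C)c1ccc(o1)/C=C1\SC(N[CH:2][c:5]2cc3ccccc3cc2)=NC1=O.[CH:4](C#N)=[CH2:1]>>[c:5]1(cc2c(cc1)cccc2)[C@H:2](NC1=NC(/C(S1)=C/c1ccc(o1)CC)=O)[CH2:1][CH:4]C#N`. The drawing shows an attack of a carbon radical on an alkene with an acceptor group.

What can you read off it? C2 carries one hydrogen, a nitrogen and C5 of the naphthyl ring, and in the substrate it bears the unpaired electron. C1 is the terminal carbon of the acrylonitrile, and C4 is the carbon bonded to the cyano group. C2-C1 forms, and C1-C4 becomes a single bond. In the product the unpaired electron sits on C4.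

How high should the barrier be? The forecaster reasoned that the naphthyl ring and the nitrogen lone pair stabilised the radical at C2. That stabilisation would be lost on addition, and this should raise the barrier. The forecaster expected a counter-effect from the same groups, which should make the radical fairly nucleophilic and give a polar match with the alkene. The forecaster also reasoned that the large, flat substrate would bind the acrylonitrile, and that part of this binding would be gone at the transition state. That should push the barrier up again.

And the forming bond? The forecaster reasoned that the stabilised radical and the limited exothermicity should place the transition state somewhat late.

Now turn to the calculation. The origin of geometries and energies is the neural network potential OrbMol v2. The scale is gas-phase electronic energy, from the partners' complex.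

How far apart are C2 and C1 at the saddle point? The optimised structure has C2-C1 measuring 2.14 Å at the saddle; the guess of 2.24 Å for C2-C1 is 0.10 Å longer than the calculated value. The product shows a C2-C1 length of 1.53 Å at the path's product end.

What of the alkene bond? Its three pictures give C1-C4 of length 1.33 Å at the path's reactant end, C1-C4 measuring 1.37 Å in the transition structure and C1-C4 measuring 1.49 Å at the path's product end.

The link from C2 to the naphthyl ring has a C2-C5 length of 1.41 Å at the reactant end, C2-C5 measuring 1.45 Å in the transition structure and C2-C5 measuring 1.51 Å at the product end of the path.

And the energy of the whole step? The calculation returns a reaction energy that comes to -8.8 kcal/mol from the first minimum to the last.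

That leaves the height you were asked about. The transition state gives a barrier that comes to 15.0 kcal/mol; the blind forecast of 12.5 kcal/mol for the barrier lies 2.5 kcal/mol under the calculated value. One arrangement and conformer of the partners was followed, and a lower one is not ruled out. The potential approximates ωB97M-V in def2-TZVPD.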